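Bonds to make and break, read off `[CH2:1]=[O+:9][O-:6].CS(=O)(=O)[C:5](C)=[CH2:7]>>CS(=O)(=O)[C@:5]1(C)[CH2:1][O:9][O:6][CH2:7]1`: C1-C5 forms, and O6-C7 forms. C1-O9 drops to a single bond, and C5-C7 drops to a single bond. The step drawn here, read from left to right, is a 1,3-dipolar cycloaddition of a carbonyl oxide to an alkene.

On the left stand two separate molecules. The carbonyl oxide `[CH2:1]=[O+:9][O-:6]` is a chain of three heavy atoms: C1 is a methylene carbon double-bonded to O9, O9 carries the formal plus charge, and O6 at the other end carries the formal minus charge. The alkene `[CH2:7]=[C:5](C)S(C)(=O)=O` has its double bond between C5 and C7. C7 is a terminal methylene carbon. C5 bears a methyl group and the methylsulfonyl group, whose sulfur is bonded directly to C5 and carries two oxo oxygens and a methyl group of its own.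

On the right stands one neutral molecule, `C[C:5]1(S(C)(=O)=O)[CH2:1][O:9][O:6][CH2:7]1`, with no formal charges in its drawing. Its ring has five members, C5, C1, O9, O6 and C7 in that sequence. C5 lies between the methylene carbons C1 and C7, and O9 and O6 are neighbours.

Each reaction energy is taken between the separate, relaxed molecules of the two sides; the geometries come from B3LYP-D3(BJ)/def2-SVP and stay the same at both levels; the energies are electronic, in the gas phase. At B3LYP-D3(BJ)/def2-SVP this step's reaction energy is -69.1 kcal/mol; at ωB97M-V/def2-TZVP it is -70.3 kcal/mol: a shift of -1.2 kcal/mol. For this class (241 counted steps), the median shift is -4.2 kcal/mol and eight of ten fall between -5.1 kcal/mol and -3.0 kcal/mol; among those counted, this step lies over that span. For a further step in this class, its reaction energy at B3LYP-D3(BJ)/def2-SVP less 4.2 kcal/mol stands for the one at ωB97M-V/def2-TZVP, usually to within 1.2 kcal/mol (how far the span above reaches from its median); it is the shift's spread that the margin measures: how near either level comes to the true value is another matter. Worked on this step, -69.1 kcal/mol less 4.2 kcal/mol makes -73.3 kcal/mol; at ωB97M-V/def2-TZVP the calculation gives -70.3 kcal/mol, 3.0 kcal/mol away, outside the margin.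

How often such an estimate holds was counted on some computed cases of the class; for further cases it may hold less often.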